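Student: What happens to these two molecules, bond by bond, as they react?

Tutor: Let us start at the reactant end of the path, with both molecules whole and every atom where the drawing puts it. The reaction as drawn is `C1CC1[N+:5](=[CH2:1])[O-:3].Fc1cc(F)cc([C:7]#[CH:8])c1>>Fc1cc(F)cc([C:7]2=[CH:8][CH2:1][N:5](C3CC3)[O:3]2)c1`. As drawn, from left to right, this step is a 1,3-dipolar cycloaddition of a nitrone to an alkyne.

Read the left side atom by atom. In the nitrone `C1CC1[N+:5](=[CH2:1])[O-:3]`, N5 carries a formal positive charge and has three neighbours: the methylene carbon C1, the oxygen O3 with its formal negative charge, and a cyclopropyl ring. In the alkyne `Fc1cc(F)cc([C:7]#[CH:8])c1`, C7 and C8 are joined by a triple bond. C7 carries a benzene ring with two fluorine atoms on it, and C8 carries a hydrogen.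

Now read the right side, `Fc1cc(F)cc([C:7]2=[CH:8][CH2:1][N:5](C3CC3)[O:3]2)c1`. The product holds a five-membered ring. Its atoms, in order round it, are C1, C8, C7, O3 and N5. Two bonds form, C1-C8 and O3-C7. C1-N5 drops to a single bond, and C8-C7 is a double bond in the product. N5 still bears the cyclopropyl ring, C7 still bears the benzene ring, and the product carries no formal charges.

That much the drawings tell us; the rest needs numbers. For all that comes next, unless something else is named, an energy here is an electronic energy at B3LYP-D3(BJ)/def2-SVP in the gas phase and a barrier is counted from the complex of the two partners. Throughout, the bond orders are of Wiberg's kind, in the IAO basis.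

Look at C1 and C8, then at O3 and C7. In the calculation, once 24% of the stretch of the path in which the bonds change lies behind, the electronic energy at B3LYP-D3(BJ)/def2-SVP in the gas phase has come to 12.2 kcal/mol above the complex of the two partners; C1-C8 measures 2.24 Å (bond order 0.24), O3-C7 measures 2.43 Å (0.13).

Where does the transition state lie? The transition state lies at 34% of the stretch of the path in which the bonds change.

How high does it stand? The climb comes out as a 13.5 kcal/mol barrier above the complex of the two partners, in electronic energy at B3LYP-D3(BJ)/def2-SVP in the gas phase. Beside it stands a 17.5 kcal/mol barrier above the complex of the two partners, in electronic energy at ωB97M-V/def2-TZVP//B3LYP-D3(BJ)/def2-SVP in the gas phase.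

How far have the two forming bonds come at the transition state, judged by their bond orders? The two forming bonds have made 30% of their change in bond order at the transition state, on average: by that measure (under 40% early, over 60% late) it is early; where it lies on the way, in per cent of the stretch, is another measure.

Do C1-C8 and O3-C7 change together or one after the other? Along the path O3-C7 lags behind C1-C8. Bond by bond, C1-C8 has made half of its change by 39% of the stretch of the path in which the bonds change, and O3-C7 has made half of its change by 67% of that stretch. The path has a single stage.

Now look again at C1-C8 and O3-C7: once 96% of the stretch of the path in which the bonds change lies behind, the electronic energy at B3LYP-D3(BJ)/def2-SVP in the gas phase has come to 26.4 kcal/mol below the complex of the two partners; C1-C8 measures 1.53 Å (bond order 0.99), O3-C7 measures 1.50 Å (0.92).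

The point at 96% of that stretch is not the path's end: its energy stands 15.1 kcal/mol above the minimum at the product end of the path. The calculation finds a reaction energy that comes to -41.5 kcal/mol between the minima at the two ends of the path, in electronic energy at B3LYP-D3(BJ)/def2-SVP in the gas phase.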